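`COC(=O)[C:5]1=[CH:6][C@@H:9]2C[C@H](CC#N)[C@H:3]1[O:8][C:1]2=O`

Bonds to keep track of: C9-C1 and C3-O8 are the two that have to break in `COC(=O)[C:5]1=[CH:6][C@@H:9]2C[C@H](CC#N)[C@H:3]1[O:8][C:1]2=O>>COC(=O)[C:5]1=[CH:3][C@@H](CC#N)C[CH:9]=[CH:6]1.O=[C:1]=[O:8]`. The step drawn here, read from left to right, is a retro-Diels-Alder loss of carbon dioxide from the bicyclic adduct of a 2-pyrone and an alkene.

The reactant has a six-membered carbocycle made of C5, C6, C9, a methylene carbon, the carbon carrying the cyanomethyl group, and C3, with C5 double-bonded to C6. C3 and C9 are the bridgeheads, and a lactone link spans them: C3 carries O8, O8 is bonded to the carbonyl carbon C1, and C1 is bonded to C9. C5 carries the methyl ester. C6, C9 and C3 each carry one hydrogen. C3 is the ring neighbour of the cyanomethyl-bearing carbon, and C9 is the ring neighbour of the methylene carbon.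

With those two bonds gone, C1 and O8 leave as carbon dioxide, `O=[C:1]=[O:8]`, where O8-C1 rises to a double bond beside the carbonyl oxygen that C1 already has. In the carbocycle, C6-C5 drops to a single bond, while C5-C3 and C9-C6 each rise to a double bond. What is new in `COC(=O)[C:5]1=[CH:3][C@@H](CC#N)C[CH:9]=[CH:6]1` is the cyclohexadiene ring: C3 and C9 are now alkene carbons with one hydrogen each, and the ester on C5 sits on the double bond to C3.

Both barriers start from the reactant at its lowest located minimum; B3LYP-D3(BJ)/def2-SVP, gas phase, is the level of geometries, harmonic frequencies and energies alike; in this class one molecule passes through the saddle point. The energy that vibrations keep at absolute zero, the zero-point energy, differs between starting point and saddle point: that difference is added to the electronic barrier. This step's correction, -2.7 kcal/mol, is the barrier with zero-point energy, 31.4 kcal/mol, less the electronic barrier, 34.1 kcal/mol. Four in five corrections among 413 counted steps of this class fall between -2.7 kcal/mol and -2.4 kcal/mol; the median is -2.6 kcal/mol; the step told here lies at the lower end of that range. Taking 2.6 kcal/mol off the electronic barrier of each of these steps gave the one with zero-point energy to within 0.2 kcal/mol in at least four cases in five: the margin to keep. Here: 31.5 kcal/mol with the median correction, 31.4 kcal/mol by the calculation: 0.1 kcal/mol apart, inside the margin.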